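Let us put both molecules on the board: `[CH2:7]=[S+:9][O-:2]`, with its three-atom chain running from C7 through S9 to O2, and `C/[CH:3]=[CH:5]\c1cc(F)cc(F)c1`, with its alkene carbons C3 and C5. All four paths start from this one pair. C3 carries the methyl group, and C5 carries the difluorophenyl group. In every path, the two ends of the chain, C7 and O2, reach across to C3 and C5, and the reacting atoms form a ring of five atoms at the transition state. C7-S9 drops to a single bond, and C3-C5 drops to a single bond as well.

Now the fork. The chain can land on the alkene in two ways, and we will call these the two pairings. Put the methyl-bearing carbon at oxygen and we write `[CH2:7]=[S+:9][O-:2].C/[CH:3]=[CH:5]\c1cc(F)cc(F)c1>>C[C@@H:3]1[O:2][S:9][CH2:7][C@@H:5]1c1cc(F)cc(F)c1`. Here C7-C5 forms and O2-C3 forms, and the product is `C[C@@H]1OSC[C@@H]1c1cc(F)cc(F)c1`. Put the methyl-bearing carbon at carbon and we write `[CH2:7]=[S+:9][O-:2].C/[CH:3]=[CH:5]\c1cc(F)cc(F)c1>>C[C@H:3]1[CH2:7][S:9][O:2][C@H:5]1c1cc(F)cc(F)c1`. Here C7-C3 forms and O2-C5 forms, and the product is `C[C@H]1CSO[C@H]1c1cc(F)cc(F)c1`. Each pairing then goes by two names, exo and endo. At oxygen, the two names share one drawn product. At carbon, the endo name ends at `C[C@@H]1CSO[C@@H]1c1cc(F)cc(F)c1`. This is the mirror image of the product written above for that pairing, but the hand drawn is arbitrary, since each path gives both enantiomers.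

That leaves four names on the board and several open questions. How far have the new bonds come at each transition state? Do the two new bonds of a path keep pace with each other? How high is each barrier? Does the pairing separate the paths, or the exo and endo name, or neither?

We need one definition here: by bond order is meant the Wiberg bond order in the IAO basis, by charge the IAO charge, at B3LYP-D3(BJ)/def2-SVP. In the oxygen pairing, the two forming bonds have made 36% of their change in bond order on average at the transition state of the exo methyl-bearing carbon at oxygen path, and the two forming bonds have made 35% of their change in bond order on average at the transition state of the endo methyl-bearing carbon at oxygen path. Over in the carbon pairing, the two forming bonds have made 33% of their change in bond order on average at the transition state of the exo methyl-bearing carbon at carbon path, and the two forming bonds have made 32% of their change in bond order on average at the transition state of the endo methyl-bearing carbon at carbon path. Placing the four structures along their paths, the transition state is early in all four paths.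

Now the heights, and first the convention for them: what follows is electronic energy at ωB97M-V/def2-TZVP on geometries from B3LYP-D3(BJ)/def2-SVP in the gas phase wherever nothing else is named, with each barrier counted from the separated molecules. We write the four barriers beside their names: in rising order of the barrier in electronic energy above the separated molecules at ωB97M-V/def2-TZVP//B3LYP-D3(BJ)/def2-SVP in the gas phase: the endo methyl-bearing carbon at oxygen path, 19.3 kcal/mol, and the endo methyl-bearing carbon at carbon path, 19.8 kcal/mol, and the exo methyl-bearing carbon at oxygen path, 19.9 kcal/mol, about the same; the exo methyl-bearing carbon at carbon path, 21.7 kcal/mol. Next we set the two endo names side by side, and the barrier in electronic energy above the separated molecules at ωB97M-V/def2-TZVP//B3LYP-D3(BJ)/def2-SVP in the gas phase of the endo methyl-bearing carbon at oxygen path and that of the endo methyl-bearing carbon at carbon path lie 0.5 kcal/mol apart, which counts as about the same. The endo methyl-bearing carbon at oxygen path and the endo methyl-bearing carbon at carbon path lie too close to name a winner. Staying inside the oxygen pairing, the barrier in electronic energy above the separated molecules at ωB97M-V/def2-TZVP//B3LYP-D3(BJ)/def2-SVP in the gas phase of the exo methyl-bearing carbon at oxygen path and that of the endo methyl-bearing carbon at oxygen path lie 0.6 kcal/mol apart, which counts as about the same. One more comparison goes on the board, the exo name at carbon against the endo name at oxygen: the barrier in electronic energy above the separated molecules at ωB97M-V/def2-TZVP//B3LYP-D3(BJ)/def2-SVP in the gas phase of the exo methyl-bearing carbon at carbon path lies 2.4 kcal/mol above that of the endo methyl-bearing carbon at oxygen path.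

What sets the four transition states apart? We begin with the question of pace between the two new bonds. In rising order of the synchronicity at the transition state: the endo methyl-bearing carbon at carbon path, 0.66; the exo methyl-bearing carbon at carbon path, 0.72; the endo methyl-bearing carbon at oxygen path, 0.94, and the exo methyl-bearing carbon at oxygen path, 0.96, about the same. Bond by bond, in the carbon pairing, C7-C3 is further along than O2-C5 at the transition state of the exo methyl-bearing carbon at carbon path, and at the transition state of the endo methyl-bearing carbon at carbon path, O2-C5 is less advanced than C7-C3. Turning to the oxygen pairing, C7-C5 and O2-C3 are about equally far along at the transition state of the exo methyl-bearing carbon at oxygen path.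

And the charges on the alkene carbons? These are the two atoms that trade partners between the pairings, and we go through the names one at a time. The calculation places a charge of -0.17 e on C5 at the transition state of the exo methyl-bearing carbon at oxygen path and a charge of -0.02 e on C3. Its endo counterpart has a charge of -0.16 e on C5 at the transition state of the endo methyl-bearing carbon at oxygen path and a charge of -0.03 e on C3. Moving to the carbon pairing, the optimised structure shows a charge of -0.12 e on C3 at the transition state of the exo methyl-bearing carbon at carbon path and a charge of -0.09 e on C5. The endo name there comes with a charge of -0.12 e on C3 at the transition state of the endo methyl-bearing carbon at carbon path and a charge of -0.08 e on C5.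

One question remains, and it concerns the far side of each path, where the five-membered rings have closed. What do the two sides of each path differ by? For the closed rings, in rising order of the reaction energy in electronic energy between the separate, relaxed molecules of the two sides at ωB97M-V/def2-TZVP//B3LYP-D3(BJ)/def2-SVP in the gas phase: the endo methyl-bearing carbon at oxygen path, -38.3 kcal/mol, and the exo methyl-bearing carbon at oxygen path, -38.2 kcal/mol, about the same; the endo methyl-bearing carbon at carbon path, -36.6 kcal/mol, and the exo methyl-bearing carbon at carbon path, -36.6 kcal/mol, about the same.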